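`[RhH2+:5]<-1<-2(<-[OH]C)(<-[CH:6]([C@@H]3c4c(OC)cc(cc4OC(C3=C)=O)OC)=[CH2:4]1)<-[P:3](C)(CCC[P:1]2(C)C)C`

Through this step the fused lactone stays intact, with its methoxy groups on the benzene ring and its exocyclic methylene untouched, and the second hydride stays on Rh5.

The step is drawn as `[RhH2+:5]<-1<-2(<-[OH]C)(<-[CH:6]([C@@H]3c4c(OC)cc(cc4OC(C3=C)=O)OC)=[CH2:4]1)<-[P:3](C)(CCC[P:1]2(C)C)C>>[RhH+:5]<-1(<-[P:1](C)(C)CCC[P:3]1(C)C)(<-[OH]C)[C@@H:6]([CH3:4])[C@@H]1c2c(OC(=O)C1=C)cc(OC)cc2OC`. An arrow in the drawing shows a ligand atom that lends electrons to the metal, and arrows from neighbouring carbons stand together for one side-on hold. The step is a hydride shift from a cationic rhodium dihydride to the end carbon of a bound alkene. Besides H5 and the second hydride, Rh5 holds the vinyl group of the lactone side-on through C4 and C6. In the starting complex Rh5 holds bis(dimethylphosphino)propane and methanol. The alkene starts lined up with the bond from Rh5 to H5, so no turn is in the barrier. The complex holds a single positive charge, with no counterion. The source of the energies and structures is OrbMol v2, a neural network potential.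

The forecaster was given the drawing, the kind of step and a note on the starting form, and no number. It judged the metal electron-poor yet held by a strongly donating, flexible chelate of small phosphino groups, and it took a hydride on such a centre to be strongly activated, all the more if the partner hydride or a phosphorus lay opposite H5. With the alkene already in place, it foresaw little reorganisation and an early-to-middle transfer, H5 sliding onto C4 while C6 tightened to a full sigma bond to rhodium. Two things, it reasoned, would raise the barrier a little: the metal ended on the internal carbon beside a crowded benzylic stereocentre, in contact with the phosphine methyl groups, and the side-on hold of the alkene had to be given up, though the new sigma bonds repaid this as it happened. It took methanol for a spectator and looked to an agostic contact from the new methyl group to help the product side. It therefore settled on a small barrier, typical of hydride migration in cationic rhodium, and on a saddle point with Rh5-H5 only moderately stretched, the hydrogen staying near the metal as C4 approached.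

C4-H5 forms, and Rh5-H5 and Rh5-C4 pass into an agostic contact. C4 ends as a methyl group on C6, and C6 ends sigma-bonded to Rh5. At the outset Rh5-H5 is 1.57 Å, at the top 1.63 Å, at the finish 1.84 Å. The forecast of 1.67 Å for Rh5-H5 at the saddle ended up 0.04 Å too long. Rh5-C4 is 2.24 Å at the outset, 2.24 Å at the top and 2.31 Å at the finish. C6-C4 goes from 1.38 Å at the outset to 1.42 Å at the top and to 1.50 Å at the finish. Rh5-C6 is 2.14 Å at the top and 2.06 Å at the finish. The phosphorus atoms take part as well. Rh5-P3 passes from 2.37 Å at the outset to 2.31 Å at the top and to 2.23 Å at the finish. At the outset Rh5-P1 is 2.27 Å, at the top 2.30 Å, at the finish 2.35 Å. C4-H5 is 1.19 Å at the finish. No length is given for C4-H5 at the saddle, where the method is less sure. At the end H5 and C4 are held by Rh5 in an agostic contact, which the drawing leaves out.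

The energies complete the account. OrbMol v2 approximates ωB97M-V/def2-TZVPD; a small network trained at that level on like steps corrected the electronic energies. Electronic energies contain no zero-point energy, while a hydrogen moves in this step. Gas-phase electronic energy is meant, counted from the starting form. The step passes over an activation barrier of 3.6 kcal/mol. The path was followed from a single initial conformer. The guess of 6.0 kcal/mol for the barrier was 2.4 kcal/mol too high. End minus start is -0.8 kcal/mol, too little to call one the lower. Forms with the ligands rearranged were not computed.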